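`CC(C)/[CH:4]=[S+:5]/[O-:6].COC(=O)C[C:7]#[C:8]C`

Two bonds have to be made, C4-C7 and O6-C8, in the reaction `CC(C)/[CH:4]=[S+:5]/[O-:6].COC(=O)C[C:7]#[C:8]C>>COC(=O)C[C:7]1=[C:8](C)[O:6][S:5][C@H:4]1C(C)C`. The step drawn here, read from left to right, is a 1,3-dipolar cycloaddition of a sulfine (a thiocarbonyl oxide) to an alkyne. C4-S5 is drawn as a double bond in the sulfine `CC(C)/[CH:4]=[S+:5]/[O-:6]` and drops to a single bond in the ring. The alkyne `C[C:8]#[C:7]CC(=O)OC` brings in C7-C8, drawn as a triple bond, and this link is a double bond in the product `COC(=O)C[C:7]1=[C:8](C)[O:6][S:5][C@H:4]1C(C)C`. S5-O6 is drawn as a single bond on both sides; in the sulfine S5 carries a formal positive charge and O6 a formal negative one, and in the product neither atom carries a formal charge. C4 bears a hydrogen and an isopropyl group. C7 bears a methylene group that leads to the methyl ester, and C8 bears a methyl group. Joining C4 to C7 and O6 to C8 closes a ring of five atoms: C4, S5, O6, C8 and C7. The ester group, the methyl group on C8 and the isopropyl group on C4 all stand outside this ring, and C4 is a stereocentre in the product as drawn.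

What the structures leave open is where the transition state lies on the path, how high it stands, and how far the new bonds have come there. Two conventions apply below. The level is B3LYP-D3(BJ)/def2-SVP in the gas phase and the energies are given in electronic energy, unless something else is named; a barrier is counted from the complex of the two partners. By bond order is meant the Wiberg bond order in the IAO basis. The path has a single stage.

Along the path, the eye rests on the gaps C4-C7 and O6-C8. At 25% of the stretch of the path in which the bonds change the electronic energy at B3LYP-D3(BJ)/def2-SVP in the gas phase is 17.7 kcal/mol above the complex of the two partners, with C4-C7 at 2.41 Å (bond order 0.18), O6-C8 at 2.31 Å (0.15). Where does the transition state lie? The transition state lies at 39% of the stretch of the path in which the bonds change. How high does it stand? The calculation gives a 19.8 kcal/mol barrier in electronic energy above the complex of the two partners at B3LYP-D3(BJ)/def2-SVP in the gas phase. Beside it stands a 27.0 kcal/mol barrier in electronic energy above the complex of the two partners at ωB97M-V/def2-TZVP//B3LYP-D3(BJ)/def2-SVP in the gas phase. How far have the two forming bonds come at the transition state? The two forming bonds have made 30% of their change in bond order at the transition state, on average: by that measure (under 40% early, over 60% late) it is early; where it lies on the way, in per cent of the stretch, is another measure.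

Past the saddle point, the bonds to read are again C4-C7 and O6-C8. At 97% of the stretch of the path in which the bonds change the electronic energy at B3LYP-D3(BJ)/def2-SVP in the gas phase is 35.3 kcal/mol below the complex of the two partners, with C4-C7 at 1.63 Å (bond order 0.95), O6-C8 at 1.45 Å (0.98). The point at 97% of that stretch is not the path's end: its energy stands 22.1 kcal/mol above the minimum at the product end of the path. The step has a reaction energy in electronic energy between the minima at the two ends of the path at B3LYP-D3(BJ)/def2-SVP in the gas phase that comes to -57.4 kcal/mol. A basis as small as def2-SVP describes oxidised sulfur poorly. B3LYP-D3(BJ)/def2-SVP puts this step's reaction energy too low: on the same geometries ωB97M-V/def2-TZVP gives -48.9 kcal/mol.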